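The 4-bromophenyl member: `Brc1ccc([S@:1]([S:9][CH3:2])=[O:4])cc1>>[CH2:2]=[S:9].Brc1ccc([S:1][OH:4])cc1`. The isopropyl member: `CC(C)[S@:1]([S:9][CH3:2])=[O:4]>>[CH2:2]=[S:9].CC(C)[S:1][OH:4]`.

One class holds both reactions shown: taken from left to right as drawn, either one is a syn elimination of a thiosulfinate over five centres, giving a thiocarbonyl compound and a sulfenic acid.

The single change between the two structures is the group on S1: a 4-bromophenyl ring in the 4-bromophenyl member, an isopropyl group in the isopropyl member. The left-hand side of each reaction is one molecule, the thiosulfinate. In it, S1 carries the varied group and the oxygen atom O4 and is bonded to the second sulfur atom, S9. S9 in turn carries the methyl carbon C2, and H2 is one of the three hydrogen atoms on C2. The right-hand side of each reaction is two molecules: a thiocarbonyl compound made of C2, its two remaining hydrogen atoms and S9, and a sulfenic acid in which S1 is bonded to O4 and O4 to the former H2. H2-O4 is the new bond of the right-hand side, and C2-S9 rises to a double bond. H2-C2 is lost, as is S9-S1. The sulfur-oxygen bond at S1 is drawn double on the left-hand side and single on the right-hand side. The varied group sits directly on S1, an atom whose bonds change, in the thiosulfinate on the left-hand side and in the sulfenic acid on the right-hand side.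

The level B3LYP-D3(BJ)/def2-SVP and the gas phase are common to the four reaction energies; the same structures, optimised at B3LYP-D3(BJ)/def2-SVP, are used for both kinds of energy, and the harmonic frequencies come from that level; a difference of 1.0 kcal/mol or less is too close to call; above that, the lower reaction energy is the more negative or less positive one; both reaction energies are defined alike: the difference between the separate, relaxed molecules of the two sides, with the left-hand side subtracted; the conditions behind a free energy are an ideal gas at 1 atm for each molecule, and 298.15 K; where one molecule becomes two, vibration is traded for the free motion of a further molecule, and the entropy so gained puts the reaction energy in free energy below the electronic one.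

For the reaction energy in electronic energy the calculation returns 20.7 kcal/mol for the 4-bromophenyl member and 23.3 kcal/mol for the isopropyl member; the difference comes to 2.6 kcal/mol, and the lower value belongs to the 4-bromophenyl member.

In free energy the 4-bromophenyl member shows a reaction energy of 7.0 kcal/mol, the isopropyl member one of 9.3 kcal/mol: the 4-bromophenyl member is lower in reaction energy by 2.3 kcal/mol.

Run the isopropyl member's reaction forwards and the 4-bromophenyl member's backwards, on paper: the energy of that exchange is the isopropyl member's reaction energy less the 4-bromophenyl member's.

On going from electronic energy to free energy the reaction energy of the 4-bromophenyl member shifts by -13.7 kcal/mol, the one of the isopropyl member by -14.0 kcal/mol; the difference between the two changes by 0.3 kcal/mol, from +2.6 kcal/mol to +2.3 kcal/mol.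

Within the class (82 counted pairs from 64 reactions), by size, reaction energies shift by 13.8 kcal/mol in the median and differences change by 0.3 kcal/mol; eight in ten differences change by no more than 0.7 kcal/mol; for the 65 pairs that can be ranked in electronic energy, the ranking in free energy is the same in 63, reversed in none and too close to call in 2; the pairs counted for the class include this pair.

If a further pair from the class is to be judged, the difference in free energy can be put equal to the one in electronic energy, a rule that is off by 0.7 kcal/mol or less eight times out of ten; the lower member stays the lower in 63 of 65 pairs that can be ranked; single reaction energies are shifted at least twice as much, 13.8 kcal/mol against 0.3 kcal/mol in the median; the 0.7 kcal/mol reflects how the differences scatter, not how accurate the harmonic treatment is.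

This pair: a change of 0.3 kcal/mol in the difference, within the 0.7 kcal/mol that covers eight pairs in ten; the 4-bromophenyl member stays the lower member, in electronic energy and in free energy.

How often such an estimate holds was counted on some computed cases of the class; for further cases it may hold less often.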